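How high is the barrier when the fluorophenyl nitrile oxide meets the substrate, and what does the transition state look like?

Let us read the drawing before anything else: `[CH2:2]=[CH:5][C@]1(O)[C@@H](O)[C@@H](O[C@@H]1CO)n1cnc2c1ncnc2N.c1c([C:7]#[N+:3][O-:4])ccc(F)c1>>c1(ccc([C:7]2=[N:3][O:4][C@H:5]([C@@]3([C@H]([C@@H](O[C@@H]3CO)n3c4c(nc3)c(ncn4)N)O)O)[CH2:2]2)cc1)F`. On the substrate, the reacting atoms are C5 and C2, joined by a double bond. C2 is a methylene end and carries only hydrogens. C5 carries one hydrogen and is joined to a ring carbon that bears a hydroxyl group. On the other partner, C7 carries the fluorophenyl ring and is triple-bonded to N3, which is joined to O4. N3 has a positive formal charge and O4 a negative one.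

Read left to right, the step is a cycloaddition of a nitrile oxide to a terminal alkene. C2-C7 forms and C5-O4 forms. C2-C5 becomes single, and C7-N3 drops to a double bond. The product holds a new five-membered ring. Both geometries and energies were computed with the neural network potential OrbMol v2. The potential approximates ωB97M-V/def2-TZVPD. Geometries and energies both include a correction from a small network trained on like steps at the potential's target DFT level.

How long are the new bonds at the saddle point? The calculation has 2.17 Å for C2-C7 and 2.33 Å for C5-O4 at the saddle. For comparison, the optimised structures have a C2-C7 length of 1.50 Å in the path's last minimum and C5-O4 at 1.45 Å in the path's last minimum.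

Next come the electrons, and here Wiberg bond orders and charges stem from GFN2-xTB. How far has each bond changed at the transition state? The new bonds show a bond order of 0.26 for C2-C7 at the transition state and a bond order of 0.17 for C5-O4. Beside them stand a bond order of 1.70 for C2-C5, a bond order of 2.07 for C7-N3 and a bond order of 1.38 for N3-O4.

Which partner gives electrons? In the calculation, the substrate has given up electron density at the saddle point, and the fluorophenyl nitrile oxide has taken up electron density at the saddle point.

Now for your question about the energy.

For the energies, gas-phase electronic energy is meant, measured from the separated molecules. How high is the step? The computation yields a barrier of 10.8 kcal/mol. And where do the two sides stand in energy? The computed result for the whole step is a -52.6 kcal/mol reaction energy, between the separate, relaxed molecules of the two sides. A single initial conformer lies behind the barrier.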